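`C[CH-:4]/[NH+:6]=[N:3]/N.O[CH3:1]`

Five atoms, C4, C1, H1, N3 and N6, make up the ring in which the bonds change at the saddle point of `C[CH-:4]/[NH+:6]=[N:3]/N.O[CH3:1]>>C[CH:4]([NH:6][NH:3]N)[CH2:1]O`. The class of this step gathers steps that start from two molecules, drawn from a public data set and recomputed at one level, in each of which, as here, a carbon-carbon bond forms, a hydrogen-nitrogen bond forms, a carbon-hydrogen bond breaks and a nitrogen-nitrogen double bond becomes a single bond. In the steps of one class the same bonds change and the same ones share an atom; the members have at most 9 non-hydrogen atoms. The chain molecule has five heavy atoms in a row: a methyl group, then C4, N6, N3 and an amino group at the end. C4 carries one hydrogen and a formal negative charge. N6 carries one hydrogen and a formal positive charge, and it is double-bonded to N3. N3 bears the amino group and has no hydrogen. The partner is methanol, where C1 bears the hydroxyl group and three hydrogens, and H1 is one of those three. In the step, C4-C1 forms, C1-H1 breaks, N3-H1 forms, and N6-N3 drops to a single bond. The product carries neither formal charge: C4 now bears a hydroxymethyl group built on C1, beside its methyl group, its hydrogen and N6, and N3 now bears the former H1 beside its amino group and N6. B3LYP-D3(BJ)/def2-SVP, gas phase, for energies, geometries and harmonic frequencies alike; in this class two molecules meet at the saddle point, and both barriers count from the separated molecules. No vibration is ever at rest; what all of them keep at absolute zero is the zero-point energy, and its change enters the barrier. This step's barrier is 37.0 kcal/mol in electronic energy and 36.0 kcal/mol with zero-point energy: a correction of -1.0 kcal/mol. 36 steps of the class are counted: their median correction is -1.1 kcal/mol, and four of five run from -2.0 kcal/mol to -0.4 kcal/mol; this step's correction lies inside that range. On a further step of the class take 1.1 kcal/mol off the electronic barrier and keep a margin of 0.9 kcal/mol: that held in at least four of five counted steps. For this step the median correction gives 35.9 kcal/mol, the computed barrier 36.0 kcal/mol: a gap of 0.1 kcal/mol, inside the margin.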